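Put this step on the board in front of you: `O=[C:3]1[CH2:5][C@:6](c2ccc(Br)cc2)(C(F)(F)F)[O:7]1>>O=[C:3]=[CH2:5].FC(F)(F)[C:6](c1ccc(Br)cc1)=[O:7]`. What comes to mind when you see it? The forecaster thought of a small lactone ring that would come apart into two pieces. The step drawn here, read from left to right, is a [2+2] cycloreversion of a beta-lactone to a ketene and a carbonyl compound.

Now read the drawing with me. The reactant holds a four-membered ring. C3 carries the carbonyl oxygen outside the ring, C5 is a methylene, and C6 bears a bromine-substituted aryl ring and a trifluoromethyl group. O7 links C6 back to C3. Two bonds break, C5-C6 and O7-C3. On the right of the arrow, C5-C3 rises to a double bond and C6-O7 rises to a double bond. You have the same drawing the forecaster had, so follow its reasoning from here.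

How hard should this ring be to open? The forecaster reasoned that a concerted four-centre fragmentation would be symmetry-disfavoured. It concluded that the path would have to pass through a very asynchronous, polar transition state.

And what should the groups on C6 do? The forecaster argued that stretching C5-C6 would give C6 oxocarbenium-like character. It reasoned that O7 would share this character and that the aryl ring would stabilise it. It also reasoned that C5 would turn enolate-like and that the C3 carbonyl would take up that charge. The forecaster judged that both fragments would be comfortable with such a charge separation. It therefore expected a well-stretched C5-C6 bond at the transition state, and it expected O7-C3 to have lengthened by less.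

What about the height of the climb? The forecaster thought the trifluoromethyl group would pull electron density from C6 and work against the cation-like development there. It reasoned that this pull would keep the climb steep. It expected the entropy of producing two molecules to offset part of that climb. Where on the path should the transition state stand? The forecaster pictured it as central, roughly midway between the two ends.

Now you can open the calculation. The level is ωB97M-V/def2-TZVP//B3LYP-D3(BJ)/def2-SVP in the gas phase and the energies are given in free energy (low modes after Grimme, 1 atm), unless something else is named; a barrier is counted from the minimum at the reactant end of the path. How high is the climb, then? With the saddle point and the minima on both sides kept as optimised at B3LYP-D3(BJ)/def2-SVP, the barrier in free energy (low modes after Grimme, 1 atm) above the minimum at the reactant end of the path in the gas phase comes to 49.3 kcal/mol at B3LYP-D3(BJ)/def2-SVP, 54.6 kcal/mol at M06-2X/def2-TZVP, 59.4 kcal/mol at ωB97X-D/def2-SVP, 56.7 kcal/mol at ωB97X-D/def2-TZVP and 55.5 kcal/mol at ωB97M-V/def2-TZVP. The blind forecast of 44.0 kcal/mol for the barrier in free energy (low modes after Grimme, 1 atm) above the minimum at the reactant end of the path at ωB97M-V/def2-TZVP//B3LYP-D3(BJ)/def2-SVP in the gas phase lies 11.5 kcal/mol under the calculated value.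

What separates the two ends of the path? Here the calculation has a 21.8 kcal/mol reaction energy in free energy (low modes after Grimme, 1 atm) between the minima at the two ends of the path at ωB97M-V/def2-TZVP//B3LYP-D3(BJ)/def2-SVP in the gas phase. And what does a continuum medium do to the barrier? Take toluene to begin with: going from the gas phase to the SMD (solvation model based on density) continuum model of toluene at B3LYP-D3(BJ)/def2-SVP, in electronic energy, raises the barrier, counted from the reactant at its lowest located minimum, by 1.6 kcal/mol. Then take acetonitrile: going from the gas phase to the SMD (solvation model based on density) continuum model of acetonitrile at B3LYP-D3(BJ)/def2-SVP, in electronic energy, raises the barrier, counted from the reactant at its lowest located minimum, by 3.2 kcal/mol.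

Let us move from energies to geometry, and look at the ring bonds one at a time. For the carbon-carbon bond of the ring that breaks, the optimised structures have C5-C6 at 1.55 Å at the reactant end of the path and C5-C6 at 2.25 Å at the transition state. The forecast of 2.20 Å for C5-C6 is 0.05 Å shorter than the calculated value and counts as a hit.

Now take the carbon-oxygen bond of the ring that breaks. The same pair of structures has O7-C3 at 1.38 Å at the reactant end of the path and O7-C3 at 1.79 Å at the transition state. The forecast of 1.80 Å for O7-C3 is 0.01 Å longer than the calculated value and counts as a hit.

Lengths give you one view of the saddle point, and electrons give you another. The path runs in one stage. Charges are IAO charges and bond orders are Wiberg bond orders in the IAO basis, at B3LYP-D3(BJ)/def2-SVP. The optimised structure has a C5-C6 bond order of 0.34 at the transition state and an O7-C3 bond order of 0.43. Around the ring stand a C5-C3 bond order of 1.35 and a C6-O7 bond order of 1.32.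

How far along is each breaking bond? C5-C6 has made 66% of its change in bond order, and O7-C3 has made 58% of its change in bond order. On average the two breaking bonds stand at 62% of their change in bond order. As for the place of the saddle point along the path, the blind forecast that the transition state would be central does not hold: the saddle point is late.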